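Start with the two molecules as drawn. The azomethine ylide is `C/[N+:5]([CH2-:8])=[CH:7]\C`: N5 carries a methyl group and stands between two carbons. C8 is a bare methylene end, drawn with the negative charge, while C7 bears a methyl group and is joined to the positively charged N5. The alkyne is `C[C:1]#[C:3]c1ccoc1`: C1 carries a methyl group and C3 carries a furyl ring. Neither molecule has two like ends.

Which bonds can form? Each ylide end must bond to one alkyne carbon, and the carbons can pair in two ways. On path 1, C7-C1 and C8-C3 form, as in `C/[N+:5]([CH2-:8])=[CH:7]\C.C[C:1]#[C:3]c1ccoc1>>C[N:5]1[CH2:8][C:3](c2ccoc2)=[C:1](C)[C@@H:7]1C`, giving `C[C:1]1=[C:3](c2ccoc2)[CH2:8][N:5](C)[C@H:7]1C`. On path 2, C7-C3 and C8-C1 form, as in `C/[N+:5]([CH2-:8])=[CH:7]\C.C[C:1]#[C:3]c1ccoc1>>C[N:5]1[CH2:8][C:1](C)=[C:3](c2ccoc2)[C@H:7]1C`, giving `C[C:1]1=[C:3](c2ccoc2)[C@@H:7](C)[N:5](C)[CH2:8]1`. On both paths a ring of five atoms closes through N5, C1-C3 drops from a triple to a double bond, and C7-N5 drops to a single bond. Path 1 sets C3 with its furyl ring beside C8, and C1 with its methyl group beside C7 with its methyl group. Path 2 sets C3 with its furyl ring beside C7, and C1 with its methyl group beside C8.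

What should the structures lead one to expect? The forecaster reasoned that C8 would be the nucleophilic end of the ylide. It reasoned that the furyl ring would take up charge developing at C3, and that the nucleophilic end should then attack C1. The forecaster thought that path 2 would match this polarity, while path 1 would leave charge on a methyl-bearing carbon. The forecaster expected some penalty on path 2 from the furyl ring nearing C7. The forecaster thought that the furan could rotate away from this contact. The forecaster expected that path 2 would have the lower barrier by a small margin.

The level is ωB97M-V/def2-TZVP//B3LYP-D3(BJ)/def2-SVP in the gas phase, the energies are given in electronic energy and a barrier is counted from the separated molecules, unless something else is named. On the order of the two barriers: the blind forecast that path 2 would have the lower barrier holds: the barrier in electronic energy above the separated molecules at ωB97M-V/def2-TZVP//B3LYP-D3(BJ)/def2-SVP in the gas phase on path 2, -0.9 kcal/mol, is lower than that on path 1, 0.6 kcal/mol. The blind forecast of 1.5 kcal/mol for the gap by which path 2 would lie below the other, both barriers taken in electronic energy above the separated molecules at ωB97M-V/def2-TZVP//B3LYP-D3(BJ)/def2-SVP in the gas phase, came out exactly right, which counts as a hit.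

For the fork as a whole, path 2 is favoured over path 1, of the paths computed, and the barrier in electronic energy above the separated molecules at ωB97M-V/def2-TZVP//B3LYP-D3(BJ)/def2-SVP in the gas phase of path 2 lies 1.5 kcal/mol below that of path 1.

What do the forming bonds look like at each saddle point? The bond orders are of Wiberg's kind, in the IAO basis, at B3LYP-D3(BJ)/def2-SVP. Begin with path 1: C7-C1 stands at 19% of its change in bond order at the transition state of path 1, and C8-C3 stands at 17% of its change in bond order. In the calculation, at the transition state of path 1, C7-C1 and C8-C3 are about equally far along, and this saddle point has a synchronicity of 0.94 at the transition state of path 1.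

Turning to path 2, C7-C3 stands at 14% of its change in bond order at the transition state of path 2, and C8-C1 stands at 21% of its change in bond order. This saddle point has a synchronicity of 0.79 at the transition state of path 2.

How do the two saddle points compare overall? The mean share of their change in bond order that the two forming bonds have made at the transition state of path 1, 18%, and that at the transition state of path 2, 18%, are about the same. And the synchronicity? The synchronicity at the transition state of path 2, 0.79, is smaller than that at the transition state of path 1, 0.94. As for their place along the path, the transition state is early in both paths.

What of the two products? The reaction energy in electronic energy between the separate, relaxed molecules of the two sides at ωB97M-V/def2-TZVP//B3LYP-D3(BJ)/def2-SVP in the gas phase on path 1, -90.3 kcal/mol, and that on path 2, -90.4 kcal/mol, are about the same.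

And the barriers from the method used for the geometries? The barrier in electronic energy above the separated molecules at B3LYP-D3(BJ)/def2-SVP in the gas phase on path 2, -3.9 kcal/mol, is lower than that on path 1, -1.7 kcal/mol.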